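Let us start where nothing has happened yet, with the two partners lying side by side and every bond still as drawn. One partner is `CC(C)(C)[CH:8]=[N+:2]=[N-:3]`. Look at its chain of three reacting atoms: C8 carries a hydrogen and the tert-butyl group, N2 sits in the middle with a formal positive charge, and N3 at the end has the formal negative charge. The other partner is `CS[CH:6]=[CH2:1]`, an alkene whose C6 carries the methylthio group while C1 is a plain methylene end.

Now look at the product, `CS[C@@H:6]1[N:3]=[N:2][C@@H:8](C(C)(C)C)[CH2:1]1`. What has to happen to get there? Two new bonds are needed. C8-C1 forms, which joins the carbon end of the three-atom chain to the methylene end of the alkene. N3-C6 forms, which joins the nitrogen end to the carbon that bears sulfur. C8-N2 drops to a single bond, and C1-C6 drops to a single bond as well. The ring you get is made of C8, N2, N3, C6 and C1, and you can count it yourself: five atoms, with the double bond of the product between the two nitrogens.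

That leaves you with questions the drawing cannot answer. How high is the climb? Where on the path does the top lie? And how long are the two new bonds at the points you visit?

Two conventions, and then we walk. On the energies: energies are given in electronic energy at B3LYP-D3(BJ)/def2-SVP in the gas phase, unless something else is named, and a barrier is counted from the complex of the two partners. On the bonds: bond orders are Wiberg bond orders in the IAO basis.

Take a point on the way up and keep your eyes on the two gaps, the one between C8 and C1 and the one between N3 and C6. How wide are they, and what has it cost? In the calculation, 26% into the stretch of the path in which the bonds change, the electronic energy at B3LYP-D3(BJ)/def2-SVP in the gas phase stands at 13.7 kcal/mol above the complex of the two partners; C8-C1 is 2.36 Å long (bond order 0.20), N3-C6 is 2.50 Å long (0.15).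

Where is the summit? On that the calculation is plain: the transition state lies at 38% of the stretch of the path in which the bonds change. And how does that place read against the bond changes themselves? Here judged by how far the bond changes have come, the transition state is early. The height of the summit comes out as a 15.6 kcal/mol barrier in electronic energy above the complex of the two partners at B3LYP-D3(BJ)/def2-SVP in the gas phase. Recomputing the energy on the same geometries yields a 17.6 kcal/mol barrier in electronic energy above the complex of the two partners at ωB97M-V/def2-TZVP//B3LYP-D3(BJ)/def2-SVP in the gas phase.

You will want to know when each new bond reaches the middle of its change. For the carbon-carbon bond, C8-C1 is half changed at 46% of the stretch of the path in which the bonds change. For the nitrogen-carbon bond, N3-C6 is half changed at 55% of that stretch. Is there a resting place anywhere between the two ends? As for the course of the whole journey, the path runs in one stage.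

Now go on to the product end. Look again at the same two distances, which by now belong to the ring, and ask where the energy stands relative to the start. At this final stop, 98% into the stretch of the path in which the bonds change, the electronic energy at B3LYP-D3(BJ)/def2-SVP in the gas phase stands at 23.1 kcal/mol below the complex of the two partners; C8-C1 is 1.58 Å long (bond order 0.97), N3-C6 is 1.66 Å long (0.87).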